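`CC(C)/[CH:4]=[S+:6]/[O-:3].C/[CH:2]=[CH:5]\C(F)(F)F>>CC(C)[C@H:4]1[S:6][O:3][C@H:5](C(F)(F)F)[C@@H:2]1C`

`CC(C)/[CH:4]=[S+:6]/[O-:3].CC/[CH:5]=[CH:2]\C>>CC[C@H:5]1[O:3][S:6][C@H:4](C(C)C)[C@H:2]1C`

One class holds both reactions shown: taken from left to right as drawn, either one is a 1,3-dipolar cycloaddition of a sulfine (a thiocarbonyl oxide) to an alkene.

Same in the trifluoromethyl member and the ethyl member: the sulfine on the left-hand side, with C4 double-bonded to S6, an isopropyl group on C4, and O3 attached to S6, which carries a formal positive charge while O3 carries a formal negative one. Also common to both is an alkene with its double bond between C2 and C5 and a methyl group on C2. Each left-hand side is two separate molecules; each right-hand side is one molecule, a five-membered ring of C4, S6, O3, C5 and C2. Two bonds form, in both reactions the same: C4-C2 and O3-C5. C4-S6 drops to a single bond, and so does C2-C5. The formal charges on S6 and O3 are gone on the right-hand side. The changed group is the one on C5: a trifluoromethyl group in the trifluoromethyl member, an ethyl group in the ethyl member. On each side it sits directly on an atom whose bonds change: on the left-hand side C5 is an alkene carbon, double-bonded to C2; on the right-hand side C5 is a ring carbon, single-bonded to C2 and bonded to O3.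

Both reaction energies are defined alike: the difference between the separate, relaxed molecules of the two sides, with the left-hand side subtracted; lower means more negative or less positive, and a lower member is named only where the two differ by more than 1.0 kcal/mol; the reaction energies compared are electronic ones, for the gas phase; the same structures, those optimised at B3LYP-D3(BJ)/def2-SVP, are used at both levels.

For the reaction energy at B3LYP-D3(BJ)/def2-SVP the calculation returns -44.6 kcal/mol for the trifluoromethyl member and -46.1 kcal/mol for the ethyl member; the difference comes to 1.5 kcal/mol, and the lower value belongs to the ethyl member.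

Taken at B3LYP-D3(BJ)/def2-TZVP, the reaction energy is -24.2 kcal/mol in the trifluoromethyl member's case and -27.4 kcal/mol in the ethyl member's: the ethyl member is lower in reaction energy by 3.2 kcal/mol.

The difference, the ethyl member's reaction energy less the trifluoromethyl member's, is itself a reaction energy: that of a formal exchange, the ethyl member's reaction run forwards and the trifluoromethyl member's run backwards.

The trifluoromethyl member's reaction energy shifts by +20.4 kcal/mol between B3LYP-D3(BJ)/def2-SVP and B3LYP-D3(BJ)/def2-TZVP; the ethyl member's shifts by +18.7 kcal/mol; the difference reads -1.5 kcal/mol at B3LYP-D3(BJ)/def2-SVP and -3.2 kcal/mol at B3LYP-D3(BJ)/def2-TZVP and so changes by 1.7 kcal/mol.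

From 376 reactions of this class 480 pairs were formed and counted: signs aside, the median is 18.3 kcal/mol for a reaction energy's shift and 0.6 kcal/mol for a difference's change, and 1.5 kcal/mol bounds the change in eight pairs out of ten; of 374 pairs with a lower member at B3LYP-D3(BJ)/def2-SVP, that member is still the lower at B3LYP-D3(BJ)/def2-TZVP in 329, the other one in 2, and the call is too close in 43; this pair was itself counted.

Given a further pair from this class, take the difference at B3LYP-D3(BJ)/def2-TZVP to be its value at B3LYP-D3(BJ)/def2-SVP: within 1.5 kcal/mol of that value eight times out of ten; in 329 of the 374 ranked pairs the lower member stays the same; for a single reaction energy the median shift is 18.3 kcal/mol, two times the difference's 0.6 kcal/mol or more; the accuracy of either level is not what these counts test.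

Carried over unchanged, this pair's difference would be off by 1.7 kcal/mol, outside the 1.5 kcal/mol allowed; the ethyl member stays the lower member, at B3LYP-D3(BJ)/def2-SVP and at B3LYP-D3(BJ)/def2-TZVP.

How often such an estimate holds was counted on some computed cases of the class; for further cases it may hold less often.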